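Student: How close can a person come to the transition state of this rearrangement with nothing but the drawn structures?

Let us begin with what the forecaster could see, and what not. It saw the reactant `COC[C:4]([N:6](C)[CH2:5][CH:7]=[CH2:3])=[CH2:1]` and the product `COC/[C:4](=[N:6]\C)[CH2:1][CH2:3][CH:7]=[CH2:5]`, the list of bonds that change, the level and the medium. It saw no number from any calculation. From the drawings anyone can follow the change. The nitrogen N6 carries a methyl group, an allyl chain made of C5, C7 and C3, and the carbon C4. C4 in turn holds the methoxymethyl group and a double bond to the methylene end C1. In the product C1-C3 is a new bond, N6-C5 is lost, C4-N6 rises to a double bond and C1-C4 drops to a single bond. In the allyl chain the double bond moves over to the other side. The six reacting atoms C1, C4, N6, C5, C7 and C3 can close a ring at the saddle point, and the calculation has it as a chair.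

Now the reasoning. The forecaster reasoned that the trade of bonds between the two sides would make the step strongly downhill. For such a step it expected an early transition state, with the forming bond still long and the breaking bond stretched only moderately. The forecaster thought that the lone pair on nitrogen would make the terminus C1 more reactive and that it would make the bond at nitrogen easier to stretch. The barrier should therefore sit below that of an all-carbon relative, the forecaster argued. The methoxymethyl and methyl groups were expected to change little.

Then the computed geometry, bond by bond. In the optimised saddle point we find C1-C3 at 2.16 Å at the transition state, on its way to C1-C3 at 1.54 Å at the product end of the path. The blind forecast of 2.28 Å for C1-C3 at the transition state is 0.12 Å longer than the calculated value and counts as a hit. The other bond starts with N6-C5 at 1.46 Å at the reactant end of the path, and the saddle point has N6-C5 at 1.93 Å at the transition state. On this second distance, the forecast of 1.97 Å for N6-C5 is 0.04 Å longer than the calculated value and counts as a hit.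

How far along is the change of bonding at that point? A word on definitions is needed here: the bond orders are of Wiberg's kind, in the IAO basis and the charges are IAO charges, at B3LYP-D3(BJ)/def2-SVP. By that measure C1-C3 has covered 41% of the way to its product bond order at the transition state, and N6-C5 has covered 48% of the way to its product bond order. In the same terms, on average the two forming and breaking bonds stand at 45% of their change in bond order. The six bonds go with a synchronicity of 0.93 at the transition state, and the path runs in one stage. As to where the saddle point lies on the way, the blind forecast that the transition state would be early does not hold: this is a central transition state.

That leaves the energies, and they need a convention: the level is ωB97M-V/def2-TZVP//B3LYP-D3(BJ)/def2-SVP in the gas phase and the energies are given in enthalpy, unless something else is named; a barrier is counted from the reactant at its lowest located minimum. For the two sides of the reaction the calculation finds a reaction energy of -7.6 kcal/mol in enthalpy between the separate, relaxed molecules of the two sides at ωB97M-V/def2-TZVP//B3LYP-D3(BJ)/def2-SVP in the gas phase. The surroundings can be tested as well: going from the gas phase to the SMD (solvation model based on density) continuum model of toluene at B3LYP-D3(BJ)/def2-SVP, in electronic energy, moves the barrier, counted from the reactant at its lowest located minimum, by 0.7 kcal/mol, which counts as about the same, while going from the gas phase to the SMD (solvation model based on density) continuum model of acetonitrile at B3LYP-D3(BJ)/def2-SVP, in electronic energy, lowers the barrier, counted from the reactant at its lowest located minimum, by 1.5 kcal/mol. The height of the climb itself comes out as a barrier of 38.0 kcal/mol in enthalpy above the reactant at its lowest located minimum at ωB97M-V/def2-TZVP//B3LYP-D3(BJ)/def2-SVP in the gas phase. Here the blind forecast of 27.0 kcal/mol for the barrier in enthalpy above the reactant at its lowest located minimum at ωB97M-V/def2-TZVP//B3LYP-D3(BJ)/def2-SVP in the gas phase lies 11.0 kcal/mol under the calculated value.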